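Which groups stand on the reacting atoms of `CN(C)[C:3]([O:9][CH2:2][C:1](C1CC1)=[CH2:6])=[S:4]>>CN(C)[C:3](=[O:9])[S:4][CH2:6][C:1](C1CC1)=[CH2:2]`? On the left, C3 carries a dimethylamino group, a double bond to S4 and a single bond to O9. O9 is joined to the methylene carbon C2, and C2 to C1. C1 carries a cyclopropyl ring and a double bond to the terminal methylene carbon C6.

As drawn, from left to right, this step is a [3,3] rearrangement of an O-allylic thiono compound to the S-allylic thiolo compound, drawn as one step.

What is the molecule on the right? Its C3 is a carbonyl carbon with the dimethylamino group on it, and S4 links C3 to the methylene carbon C6. C6 is joined to C1, which carries the cyclopropyl ring, and C2 is now the terminal methylene carbon.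

Which bonds are new on the product side, and which are gone? S4-C6 forms, joining the sulfur to the carbon that ends the alkene on the reactant side. O9-C2 breaks, parting the oxygen from its methylene carbon. Around the two ends of the chain, the double bonds are redrawn: C3-O9 rises to a double bond and S4-C3 drops to a single bond, while C2-C1 rises to a double bond and C1-C6 drops to a single bond.

Each reaction energy is taken between the reactant and the product, each at its lowest located minimum; only the level of the energy changes: the geometries are those of B3LYP-D3(BJ)/def2-SVP; electronic energies in the gas phase are used throughout. This step's reaction energy reads -11.9 kcal/mol at B3LYP-D3(BJ)/def2-SVP and -13.1 kcal/mol at ωB97M-V/def2-TZVP: the reaction energy shifts by -1.2 kcal/mol. In this class, with 344 steps counted, the same change of level shifts the reaction energy by -1.3 kcal/mol in the median, by -1.9 kcal/mol to -0.8 kcal/mol in eight of ten; among those counted, this step lies inside that span. With a further step of this class in hand, the class's rule gives its reaction energy at ωB97M-V/def2-TZVP as the one at B3LYP-D3(BJ)/def2-SVP less 1.3 kcal/mol; the margin is 0.6 kcal/mol, as far as that span reaches from the median; such a margin covers the move from one level to the other and says nothing of the error left at the second. This step by the rule: -11.9 kcal/mol less 1.3 kcal/mol comes to -13.2 kcal/mol, against -13.1 kcal/mol at ωB97M-V/def2-TZVP, 0.1 kcal/mol away, inside the margin.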